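`C[N-:1][N+:3]#[C:8]c1ccc([N+](=O)[O-])cc1.[CH:2]#[CH:5]`

Two bonds have to be made in this case, C8-C2 and N1-C5. No bond is marked as breaking. The partners are `C[N-:1][N+:3]#[C:8]c1ccc([N+](=O)[O-])cc1`, in which a methyl group sits on the anionic nitrogen N1, the cationic N3 stands in the middle, and C8 carries the nitrophenyl ring, and `[CH:2]#[CH:5]`, whose two carbons are C2 and C5. The product is `C[n:1]1[n:3][c:8](-c2ccc([N+](=O)[O-])cc2)[cH:2][cH:5]1`. Its ring has five members: N1, N3, C8, C2 and C5. As drawn, the triple bond C8-N3 and the triple bond C2-C5 both become ring bonds of the product, and the formal charges on N1 and N3 disappear.

The drawn structures leave several things open. Does the path from the complex to the ring run through an intermediate? Where on that path does the transition state lie? How far have the two new bonds come there, each against the other? And how high is the barrier?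

Two conventions are needed for what comes next. On the bonding side, the bond orders are of Wiberg's kind, in the IAO basis and the charges are IAO charges. On the energy side, what follows is electronic energy at B3LYP-D3(BJ)/def2-SVP in the gas phase wherever nothing else is named, with each barrier counted from the complex of the two partners.

The walk begins at the reactant end, where the thing to look at is the separation between the termini of the three-atom unit and the two alkyne carbons. In the calculation, 1% into the stretch of the path in which the bonds change, the electronic energy at B3LYP-D3(BJ)/def2-SVP in the gas phase stands at 7.9 kcal/mol above the complex of the two partners; C8-C2 is 2.59 Å long (bond order 0.08), N1-C5 is 2.64 Å long (0.07).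

The question of the shape of the path comes next, and here the path has a single stage. As for the location of the saddle point, the transition state lies at 19% of the stretch of the path in which the bonds change. In terms of bonding, judged by how far the bond changes have come, the transition state is early. The two new bonds can be set side by side at that point: at the transition state, C8-C2 and N1-C5 are about equally far along.

The height of the climb is then the quantity of interest. The path's own saddle point corresponds to a barrier of 10.0 kcal/mol in electronic energy above the complex of the two partners at B3LYP-D3(BJ)/def2-SVP in the gas phase. A single-point evaluation on the same geometry yields a barrier of 10.8 kcal/mol in electronic energy above the complex of the two partners at ωB97M-V/def2-TZVP//B3LYP-D3(BJ)/def2-SVP in the gas phase.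

Beyond the saddle point, each forming bond has a midpoint of its own that the computed bond orders locate. For the carbon-carbon contact, C8-C2 is half changed at 45% of the stretch of the path in which the bonds change. For the nitrogen-carbon contact, N1-C5 is half changed at 54% of that stretch. These two positions are all that the calculation offers on this matter, and this discussion adds no reading to them.

What remains is the product end, where the points of interest are the lengths of the two ring bonds that were absent at the start and the energy of the closed ring against the complex. Computed near the end of the stretch, 97% into the stretch of the path in which the bonds change, the electronic energy at B3LYP-D3(BJ)/def2-SVP in the gas phase stands at 90.9 kcal/mol below the complex of the two partners; C8-C2 is 1.47 Å long (bond order 1.22), N1-C5 is 1.48 Å long (1.17).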